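The groups on and next to the reacting atoms can be read off the drawn reaction, `COC(=O)C[C:7](=[O:9])[CH:6]=[C:8]=[O:10].C[CH:2]=[O:5]>>COC(=O)C[C:7]1=[CH:6][C:8](=[O:10])[O:5][C@H:2](C)[O:9]1`. The step drawn here, read from left to right, is a [4+2] cycloaddition of an alpha-oxoketene with a carbonyl compound to a 1,3-dioxin-4-one. The left-hand molecule `COC(=O)C[C:7](=[O:9])[CH:6]=[C:8]=[O:10]` has a ketone carbon, C7, which carries the oxygen O9. A methylene group links C7 to the methyl ester group, and C7 is also bonded to C6, a carbon with one hydrogen. C6 is double-bonded to the ketene carbon C8, which is double-bonded in turn to O10. The partner `C[CH:2]=[O:5]` is acetaldehyde: its carbonyl carbon C2 bears a methyl group and one hydrogen and is double-bonded to O5. The product `COC(=O)C[C:7]1=[CH:6][C:8](=[O:10])[O:5][C@H:2](C)[O:9]1` contains a six-membered ring with two ring oxygen atoms and one ring carbon-carbon double bond. The two new bonds are O9-C2 and C8-O5, and they join the two molecules. C7-C6 rises to a double bond. O9-C7 drops to a single bond, C6-C8 drops to a single bond, and C2-O5 drops to a single bond. No connection between two atoms is gone. In the product, C2 is a stereocentre drawn with one configuration, bonded to O5, O9, the methyl group and its hydrogen. C8 is a ring carbonyl carbon with O10 outside the ring. Reaction energies are differences between the separate, relaxed molecules of the two sides; the geometries come from B3LYP-D3(BJ)/def2-SVP and stay the same at both levels; all energies are electronic energies in the gas phase. For this step the calculation gives a reaction energy of -33.2 kcal/mol at B3LYP-D3(BJ)/def2-SVP and of -26.4 kcal/mol at B3LYP-D3(BJ)/def2-TZVP; that is a shift of +6.8 kcal/mol. Within the class, over 473 counted steps, the median shift is +7.6 kcal/mol and eight of ten fall between +6.4 kcal/mol and +9.2 kcal/mol; this step is among those counted and lies inside that span. On a further step of the class, the estimate of the reaction energy at B3LYP-D3(BJ)/def2-TZVP is the value at B3LYP-D3(BJ)/def2-SVP plus 7.6 kcal/mol, with a margin of 1.6 kcal/mol, that span's farthest reach from its median; the margin tells how well the one level can stand in for the other in this class, not how accurate either is. On this step: -33.2 kcal/mol plus 7.6 kcal/mol gives -25.6 kcal/mol; the calculation at B3LYP-D3(BJ)/def2-TZVP has -26.4 kcal/mol, a gap of 0.8 kcal/mol, inside the margin. On the same geometries the more reliable ωB97M-V/def2-TZVP gives this step a reaction energy of -32.9 kcal/mol.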